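Notes to self, reading the drawn step for what is on the reacting atoms: `Cc1ccc([C:5]2=[CH:3][CH:1]=[CH:4]C[CH2:7]2)cc1>>Cc1ccc([C:5]2=[CH:7]C[CH2:4][CH:1]=[CH:3]2)cc1`. C5 bears the para-tolyl group, the one substituent besides hydrogen on any reacting carbon. Next to it, C3 bears one hydrogen and C7 bears two, H7 and one other. C1 and C4 bear one hydrogen each. C4 and C7 are each bonded to an unlabelled ring methylene, the one ring carbon outside the labels.

As drawn, from left to right, this step is a [1,5]-sigmatropic hydrogen shift.

The reactant is a cyclohexadiene: a ring of six carbons with its two double bonds at C5-C3 and C1-C4, linked by the single bond C3-C1. C5 is one end of that diene and C4 the other end. C7 is bonded to C5, so the five carbons C7, C5, C3, C1 and C4 form an unbroken chain, and the unlabelled methylene links the two ends of that chain into the ring. H7 starts on C7, at one end of the chain, and ends on C4, at the other end. H7-C7 breaks and H7-C4 forms. C7-C5 rises to a double bond and C3-C1 rises to a double bond. C5-C3 drops to a single bond and C1-C4 drops to a single bond. The product is again a cyclohexadiene, with a new diene made of C7-C5 and C3-C1, linked by the single bond C5-C3. The para-tolyl group now stands on an inner carbon of the diene, C7 bears one hydrogen, and C4 is a methylene holding the former H7.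

Counted from the reactant at its lowest located minimum; in this class one molecule passes through the saddle point; all at B3LYP-D3(BJ)/def2-SVP in the gas phase, the geometries and harmonic frequencies too. Added here is the change in zero-point energy, the energy that a molecule's vibrations keep even at absolute zero. This reaction's barrier: 43.8 kcal/mol in electronic energy, 40.3 kcal/mol with zero-point energy; the correction is -3.5 kcal/mol. 610 reactions counted for the class: a median correction of -3.0 kcal/mol, four in five between -3.5 kcal/mol and -2.4 kcal/mol. What to try on a further reaction of the class: take off 3.0 kcal/mol, allow a margin of 0.6 kcal/mol; at least four cases in five stayed inside that. What the median correction gives here, 40.8 kcal/mol, misses the computed 40.3 kcal/mol by 0.5 kcal/mol: inside the margin.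

How often such an estimate holds was counted on some computed cases of the class; for further cases it may hold less often.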